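The first partner, `C[C:7]#[N+:3][O-:6]`, is a chain of three reacting atoms. C7 carries a methyl group and is drawn with a triple bond to N3; N3 bears the formal positive charge and O6, at the end of the chain, the formal negative one. The second partner, `CC(=O)C1=CC(=O)[CH:1]=[CH:5]C1=O`, is a six-membered carbon ring with two ring carbonyl groups and two ring double bonds. One of these double bonds carries an acetyl group. The other is C5-C1, whose two carbons each hold one hydrogen and each stand next to a ring carbonyl group. The carbonyl group beside C5 is the one that adjoins the acetyl-bearing carbon.

In the product, `CC(=O)C1=CC(=O)[C@@H:1]2[O:6][N:3]=[C:7](C)[C@@H:5]2C1=O`, C7-C5 forms and O6-C1 forms. C5-C1 drops to a single bond, and the triple bond C7-N3 is drawn as a double bond. C1, O6, N3, C7 and C5 are then joined in a new ring, fused to the six-membered one along C5-C1.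

What is open? How long are the two new bonds at different places on the way, and how high is the energy there? Where does the transition state lie? How high is the barrier?

Two conventions are needed for the answers. On energies, barriers are counted from the complex of the two partners; unless something else is named they are given in electronic energy, in the gas phase, at B3LYP-D3(BJ)/def2-SVP. On bonding, bond orders are Wiberg bond orders in the IAO basis and charges are IAO charges.

How many stages does the way from partners to product have? In the calculation, the path has a single stage, and the reacting atoms form a ring of five atoms at the transition state.

The place to look is the pair of gaps between the ends of the chain and the two ring carbons. On the climb, 25% into the stretch of the path in which the bonds change, the electronic energy at B3LYP-D3(BJ)/def2-SVP in the gas phase stands at 11.9 kcal/mol above the complex of the two partners; C7-C5 is 2.32 Å long (bond order 0.17), O6-C1 is 2.35 Å long (0.14).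

Where is the top? According to the computed path, the transition state comes at 40% of the stretch of the path in which the bonds change, and judged by how far the bond changes have come, the transition state is early.

How high is that top? The geometry's own level yields a barrier of 13.8 kcal/mol in electronic energy above the complex of the two partners at B3LYP-D3(BJ)/def2-SVP in the gas phase. A single-point energy on the same geometries puts beside it a barrier of 15.6 kcal/mol in electronic energy above the complex of the two partners at ωB97M-V/def2-TZVP//B3LYP-D3(BJ)/def2-SVP in the gas phase.

How do the two new bonds stand toward each other in their progress? For the carbon-carbon bond, C7-C5 is half changed at 50% of the stretch of the path in which the bonds change; for the carbon-oxygen bond, O6-C1 is half changed at 60% of that stretch.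

What remains is the product end, where the same two distances and the energy are to be looked at again. There, 95% into the stretch of the path in which the bonds change, the electronic energy at B3LYP-D3(BJ)/def2-SVP in the gas phase stands at 16.6 kcal/mol below the complex of the two partners; C7-C5 is 1.57 Å long (bond order 0.92), O6-C1 is 1.64 Å long (0.80).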